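Which bonds have to be made and broken in `[H]/[N:9]=[CH:7]/[C:6](=[O:4])[NH:8]C>>C[NH:8][NH:9][CH:7]=[C:6]=[O:4]`, and what does its barrier come to?

The bond to make is N8-N9 and the bond to break is N8-C6. A nitrogen-nitrogen bond forms, a carbon-nitrogen bond breaks, a carbon-carbon single bond becomes a double bond and a carbon-nitrogen double bond becomes a single bond: this step and the other members of its class, steps that start from one molecule, taken from a public data set and computed anew, share this pattern of bonds. For the class it counts which bonds change and which of them share an atom, nothing else in the molecule; no member has more than 9 non-hydrogen atoms.

The reactant is an open-chain amide. At one end stands N9, which bears a hydrogen and is double-bonded to C7. C7 bears one hydrogen and a single bond to C6, the carbonyl carbon, which holds O4 by a double bond. C6 is also bonded to N8, the amide nitrogen, and N8 bears one hydrogen and a methyl group. In the reactant N8 and N9 stand apart, with C6 and C7 between them along the chain, so the new bond joins the two ends of that four-atom stretch. In the same step, C6-C7 rises to a double bond and C7-N9 drops to a single bond. At the saddle point four of the five labelled atoms form a ring, and the fifth lies outside it. The product is a ketene that carries the new nitrogen-nitrogen unit on C7: C6 now bears just C7 and O4, C7 bears one hydrogen and N9, and N9 and N8 each bear one hydrogen, with the methyl group on N8.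

B3LYP-D3(BJ)/def2-SVP for energies, geometries and harmonic frequencies alike, an ideal gas at 298.15 K and 1 atm; in this class one molecule passes through the saddle point, and barriers count from the minimum at the reactant end of the path. The Gibbs free energy of activation is the electronic barrier plus the changes in zero-point energy and thermal enthalpy, plus the entropy term, which is minus the temperature times the change in entropy. In electronic energy the barrier is 91.7 kcal/mol, in free energy 89.8 kcal/mol: this step's correction comes to -1.9 kcal/mol. Over 56 counted steps of the class: a median correction of -1.5 kcal/mol, -2.5 kcal/mol to -0.6 kcal/mol for four in five; this step's correction lies inside that range. An estimate for a further step of the class: its electronic barrier with 1.5 kcal/mol taken off, give or take 1.0 kcal/mol; at least four counted steps in five bear that out. On this step the rule predicts 90.2 kcal/mol, the calculation finds 89.8 kcal/mol, 0.4 kcal/mol away, inside the margin.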